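`N#CC[Se:9]CC#N.Clc1ccc([C:8](=[O:4])[O:2][OH:1])cc1`

Look at what sits on and next to the reacting atoms. Se9 carries two methylene carbons, and each of those bears a cyano group, the two arms alike as drawn. O1 is the outer oxygen of a peroxy group, with H1 on one side and O2 on the other. The step as drawn is `N#CC[Se:9]CC#N.Clc1ccc([C:8](=[O:4])[O:2][OH:1])cc1>>N#CC[Se:9](CC#N)=[O:1].Clc1ccc([C:8]([OH:4])=[O:2])cc1`.

As drawn, from left to right, this step is an oxidation of a selenide to the selenoxide by a peracid.

What is on the far side of the peroxy group? O2 links O1 to C8, and C8 carries O4 as its carbonyl oxygen. C8 stands on a benzene ring, and that ring has a chlorine para to C8. The left side is therefore a neutral selenide and a peracid, and the right side is two molecules as well: a selenoxide and a carboxylic acid.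

Which bonds are new on the product side? Se9-O1 and H1-O4. Which are gone? O1-H1 and O1-O2. Two bonds form and two break. Follow the atoms: O1 passes from O2 to Se9, where it is drawn with a double bond, and H1 passes from O1 to O4. Se9 has two neighbours on the left and three on the right.

And what of the acid's carbon? C8-O4 drops to a single bond, and O2-C8 rises to a double bond. O4 is now the hydroxyl oxygen, bearing the former H1, and O2 is the carbonyl oxygen.

Both levels are run on one set of geometries, from B3LYP-D3(BJ)/def2-SVP; each reaction energy is taken between the separate, relaxed molecules of the two sides; the energies are electronic, in the gas phase.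

This step's reaction energy reads -23.8 kcal/mol at B3LYP-D3(BJ)/def2-SVP and -30.7 kcal/mol at B3LYP-D3(BJ)/def2-TZVP, a shift of -6.9 kcal/mol.

Within the class, over 36 counted steps, the median shift is -7.0 kcal/mol and eight of ten fall between -7.6 kcal/mol and -5.9 kcal/mol; among those counted, this step lies inside that span.

For a further step of this class, its reaction energy at B3LYP-D3(BJ)/def2-SVP less 7.0 kcal/mol stands for the one at B3LYP-D3(BJ)/def2-TZVP, usually to within 1.1 kcal/mol, as far as that span reaches from the median; that margin is on the change of level alone.

On this step: -23.8 kcal/mol less 7.0 kcal/mol gives -30.8 kcal/mol; at B3LYP-D3(BJ)/def2-TZVP the calculation gives -30.7 kcal/mol; 0.1 kcal/mol apart, inside the margin.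

How often such an estimate holds was counted on some computed cases of the class; for further cases it may hold less often.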